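`N#C[C:1]([CH:8]=[CH2:6])=[CH2:3].C[C:7](C1CC1)=[S:5]>>C[C@:7]1(C2CC2)[CH2:6][CH:8]=[C:1](C#N)[CH2:3][S:5]1`

`Br[C:1]([CH:8]=[CH2:6])=[CH2:3].C[C:7](C1CC1)=[S:5]>>C[C@@:7]1(C2CC2)[CH2:6][CH:8]=[C:1](Br)[CH2:3][S:5]1`

Each of the two reactions drawn here, read from left to right, is a hetero-Diels-Alder reaction of a diene with a thiocarbonyl compound.

In both reactions the partner is the same thiocarbonyl compound, in which C7 carries a methyl group and a cyclopropyl group and is double-bonded to S5. The diene skeleton is also shared: a chain of four carbons, C3, C1, C8 and C6, with a double bond at each end and a single bond, C8-C1, at its centre. Two new bonds form, C6-C7 and C3-S5, joining the ends of the chain to the two atoms of the thiocarbonyl group. C7-S5 drops to a single bond. C1-C3 drops to a single bond. C6-C8 drops to a single bond. C8-C1 rises to a double bond. No atom-to-atom connection breaks. One group separates the two reactions: the cyano member has a cyano group on C1, and the bromo member has a bromine atom there. C1 takes part in neither new bond; it stands next to C3, the end of the chain that bonds to S5. Each product is a six-membered ring of S5, C3, C1, C8, C6 and C7, with C7 as a stereocentre and with the cyano group or the bromine atom on the ring double bond at C1.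

At 1.0 kcal/mol or less a gap counts as too close to call; electronic energy and the gas phase apply to every barrier here; either member's barrier starts from the separated molecules; both levels use one set of geometries, optimised at B3LYP-D3(BJ)/def2-SVP.

The barriers at B3LYP-D3(BJ)/def2-SVP are 8.1 kcal/mol for the cyano member and 9.4 kcal/mol for the bromo member: the cyano member has the lower barrier, by 1.3 kcal/mol.

At ωB97M-V/def2-TZVP, the cyano member has a barrier of 14.8 kcal/mol and the bromo member one of 15.8 kcal/mol: the two lie 1.0 kcal/mol apart, too close to call.

Between B3LYP-D3(BJ)/def2-SVP and ωB97M-V/def2-TZVP the two barriers move by +6.7 kcal/mol (the cyano member) and +6.4 kcal/mol (the bromo member); the gap between the two, counted as the bromo member's barrier less the cyano member's, changes from +1.3 kcal/mol to +1.0 kcal/mol, by 0.3 kcal/mol.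

Over 80 counted pairs, made of 107 reactions of this class, the same change of level moves a barrier by 6.3 kcal/mol in the median and a pair's gap by 0.4 kcal/mol, sizes without sign; eight of ten gaps move by 0.8 kcal/mol or less; 57 of the pairs have a gap that is called at B3LYP-D3(BJ)/def2-SVP: at ωB97M-V/def2-TZVP the order is kept in 50 of these, turned round in none and too close to call in 7; the class's count takes in this pair too.

When a further pair of the class is taken up, the gap at B3LYP-D3(BJ)/def2-SVP stands for the gap at ωB97M-V/def2-TZVP, give or take 0.8 kcal/mol in eight cases of ten; the barriers themselves move at least twice as far: 6.3 kcal/mol in the median against 0.4 kcal/mol; these numbers are on the change of level alone, not on how true either level is.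

Here the gap moves by 0.3 kcal/mol, which is within the allowance of 0.8 kcal/mol; the pair's order, called at B3LYP-D3(BJ)/def2-SVP, comes too close to call at ωB97M-V/def2-TZVP.

How often such an estimate holds was counted on some computed cases of the class; for further cases it may hold less often.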